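Which bonds change in the step `CCC[C:5]1=[CH:6][CH2:9][N:7]=[N:4][CH2:1]1>>CCC[C:5]([CH:6]=[CH2:9])=[CH2:1].[N:7]#[N:4]`, and between which atoms? A propyl group sits on C5, C6 carries one hydrogen, and C1 and C9 are methylene carbons, each bonded to a ring nitrogen. The step drawn here, read from left to right, is a retro-Diels-Alder loss of dinitrogen from a 3,6-dihydropyridazine to a diene. The reactant `CCC[C:5]1=[CH:6][CH2:9][N:7]=[N:4][CH2:1]1` is a six-membered ring of four carbons and two nitrogens, with one double bond at C5-C6 and one at N4-N7. The product side holds two molecules: the open-chain diene `[CH2:9]=[CH:6][C:5](=[CH2:1])CCC` and dinitrogen, `[N:7]#[N:4]`. C9-N7 and C1-N4 break, and no new pair of atoms becomes bonded. C9-C6 rises to a double bond, and C5-C1 rises to a double bond. C6-C5 drops to a single bond. N4-N7 rises to a triple bond. In the diene, C1 and C9 are the two methylene ends, and C5 and C6 are the inner carbons. One set of geometries, optimised at B3LYP-D3(BJ)/def2-SVP, serves both levels; a reaction energy is the difference between the separate, relaxed molecules of the two sides; the energies are electronic, in the gas phase. From B3LYP-D3(BJ)/def2-SVP to B3LYP-D3(BJ)/def2-TZVP this step's reaction energy goes from -30.3 kcal/mol to -36.4 kcal/mol; the shift is -6.1 kcal/mol. Among the 345 steps counted for this class, the shift has a median of -6.1 kcal/mol, eight of ten from -6.6 kcal/mol to -5.5 kcal/mol; among those counted, this step lies inside that span. For a further step of this class, the class's rule gives that step's reaction energy at B3LYP-D3(BJ)/def2-TZVP as the one at B3LYP-D3(BJ)/def2-SVP less 6.1 kcal/mol, usually to within 0.6 kcal/mol, as far as that span reaches from the median; what the margin covers is the shift's spread among the counted steps, not the error of either level. Worked on this step, -30.3 kcal/mol less 6.1 kcal/mol makes -36.4 kcal/mol: the value at B3LYP-D3(BJ)/def2-TZVP, to the tenth.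

How often such an estimate holds was counted on some computed cases of the class; for further cases it may hold less often.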